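Start with what the forecaster had in front of it, and what it lacked. It had the drawn reaction: `[F:5][C:4][F:8].CN(C)C(=O)C(C)(C)[C:7]#[CH:1]>>CN(C)C(=O)C(C)(C)[C:7]1=[CH:1][C@:4]1([F:5])[F:8]`. It had no energy, length or charge from the calculation, only the structures and the bonds that change. Everything in its reasoning starts from those drawings.

As drawn, from left to right, this step is an addition of a singlet carbene to an alkyne (a cyclopropene forms).

Partner A is `[F:5][C:4][F:8]`, which bears C4, F5 and F8, and partner B is `[CH:1]#[C:7]C(C)(C)C(=O)N(C)C`, which bears C1 and C7.

Read the drawing as a chemist would. C4 has two neighbours in partner A, F5 and F8, and it ends up with four. C1 is the end of the alkyne and keeps its hydrogen. C7 keeps its link to a quaternary carbon, which bears two methyl groups and the dimethylamide group. Two bonds form, C4-C1 and C4-C7. The triple bond between C1 and C7 is drawn as a double bond in the product. The product is drawn with a three-membered ring, and the dimethylamide group is drawn alike on both sides.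

The forecaster reasoned that lone pairs on the two fluorines would donate into the empty p orbital on C4. It concluded that this would make partner A a poor electrophile. The forecaster judged that partner B would be a weak nucleophile. The forecaster assumed that the quaternary carbon would insulate the dimethylamide group from the triple bond. From the poor electrophile and the weak nucleophile the forecaster reasoned toward a barrier, and it assumed that a strongly exothermic step would hold that barrier down. The same exothermic step should give an early transition state with long forming bonds. The forecaster thought the group on C7 would hinder the approach to that carbon. It expected C4 to stand closer to the terminal carbon C1 and further from C7.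

Now to the calculation, and to its ground rules. The level is PBE0-D3(BJ)/def2-TZVP//B3LYP-D3(BJ)/def2-SVP in the gas phase and the energies are given in electronic energy with zero-point energy, unless something else is named; a barrier is counted from the separated molecules.

What kind of path links the two sides? The path runs in one stage, with a single imaginary frequency of 374i cm-1. C4-C1 makes up 24% of the stretching of the two forming bonds in the imaginary mode, and C4-C7 makes up 76% of the stretching of the two forming bonds in the imaginary mode.

Then the geometry at the top of the climb, which is what a chemist would want to draw. The optimised structure has a C4-C1 distance of 2.50 Å at the transition state. The forecast of 2.30 Å for C4-C1 was 0.20 Å too short. On the other side of the carbene carbon, the structure has a C4-C7 distance of 1.96 Å. The forecast of 2.50 Å for C4-C7 was 0.54 Å too long. For scale, the finished ring has a C4-C1 distance of 1.45 Å at the product end of the path and a C4-C7 distance of 1.45 Å.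

Distances tell one part of the story, and bond orders tell another. The bond orders are of Wiberg's kind, in the IAO basis and the charges are IAO charges, at B3LYP-D3(BJ)/def2-SVP. Bond by bond, the calculation shows C4-C1 with a bond order of 0.35 at the transition state, C4-C7 with a bond order of 0.41 and C1-C7 with a bond order of 2.46.

How far have the forming bonds come? C4-C1 has covered 33% of the way to its product bond order, and C4-C7 has covered 40% of the way to its product bond order. The two forming bonds have made 37% of their change in bond order on average. The blind forecast that the transition state would be early holds: this is an early transition state.

Where has the electron density gone by this point? Partner A has taken up 0.12 e of charge at the transition state, and partner B has given up 0.12 e of charge at the transition state.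

Next, the energy bill, split between the two molecules. Getting the partners into this shape has a price, and the electronic distortion energy of partner B at B3LYP-D3(BJ)/def2-SVP in the gas phase, 7.6 kcal/mol, is larger than that of partner A, 0.7 kcal/mol. Brought together in that shape, the two have an electronic interaction energy of -2.7 kcal/mol between the two distorted partners at the transition state at B3LYP-D3(BJ)/def2-SVP in the gas phase. Next comes a 5.7 kcal/mol barrier in electronic energy above the separated molecules at B3LYP-D3(BJ)/def2-SVP in the gas phase.

A practical chemist also asks what the surrounding medium does to that figure. Going from the gas phase to a conductor-like polarizable continuum model of acetonitrile at B3LYP-D3(BJ)/def2-SVP, in electronic energy, raises the barrier, counted from the separated molecules, by 1.2 kcal/mol, and going from the gas phase to the SMD (solvation model based on density) continuum model of acetonitrile at B3LYP-D3(BJ)/def2-SVP, in electronic energy, moves the barrier, counted from the separated molecules, by 1.0 kcal/mol, which counts as about the same. Going from the gas phase to a conductor-like polarizable continuum model of toluene at B3LYP-D3(BJ)/def2-SVP, in electronic energy, moves the barrier, counted from the separated molecules, by 0.7 kcal/mol, which counts as about the same, and going from the gas phase to the SMD (solvation model based on density) continuum model of toluene at B3LYP-D3(BJ)/def2-SVP, in electronic energy, lowers the barrier, counted from the separated molecules, by 1.6 kcal/mol.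

For the step as a whole, from the two starting molecules to the ring, the calculation has a reaction energy in electronic energy with zero-point energy between the separate, relaxed molecules of the two sides at PBE0-D3(BJ)/def2-TZVP//B3LYP-D3(BJ)/def2-SVP in the gas phase that comes to -56.5 kcal/mol.

That leaves the question a chemist asks of any new step: how high is the climb? In the calculation, on the geometries optimised at B3LYP-D3(BJ)/def2-SVP, the saddle point's and those of the minima on both sides, the barrier in electronic energy with zero-point energy above the separated molecules in the gas phase comes to 6.3 kcal/mol at B3LYP-D3(BJ)/def2-SVP, 5.3 kcal/mol at B3LYP-D3(BJ)/6-31G(d), 11.9 kcal/mol at M06-2X/def2-TZVP, 10.1 kcal/mol at ωB97X-D/def2-SVP and 7.7 kcal/mol at PBE0-D3(BJ)/def2-TZVP. The blind forecast of 11.0 kcal/mol for the barrier in electronic energy with zero-point energy above the separated molecules at PBE0-D3(BJ)/def2-TZVP//B3LYP-D3(BJ)/def2-SVP in the gas phase was 3.3 kcal/mol too high. For steps of this kind the more reliable ωB97M-V/def2-TZVP puts the reaction energy about 9 kcal/mol higher than PBE0-D3(BJ)/def2-TZVP does, which would make it about -48 kcal/mol with zero-point energy for this step.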